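`CO[C:4]1=[CH:7][CH:1]=[CH:6][C@@H:5]1[SiH3:3]>>CO[C:4]1([SiH3:3])[CH:7]=[CH:1][CH:6]=[CH:5]1`

`Fc1ccc([C:4]2=[CH:7][CH:1]=[CH:6][C@@H:5]2[SiH3:3])cc1>>Fc1ccc([C:4]2([SiH3:3])[CH:7]=[CH:1][CH:6]=[CH:5]2)cc1`

Each of the two reactions drawn here, read from left to right, is a [1,5]-sigmatropic shift of a silyl group around a cyclopentadiene ring.

The two structures differ in one group, the substituent on C4: the methoxy member carries a methoxy group there, bound through its oxygen, and the 4-fluorophenyl member carries a benzene ring with fluorine para to the point of attachment. The rest of the drawing is shared. Each reactant is a cyclopentadiene, a five-membered carbon ring running C4, C7, C1, C6, C5, with double bonds drawn at C4-C7 and C1-C6. C5 is the saturated ring carbon; it holds one hydrogen and the silyl group, whose silicon is labelled Si3, and it is drawn as a stereocentre. C4 is bonded directly to C5. In both reactions Si3-C4 forms and Si3-C5 breaks. In the same step C4-C7 and C1-C6 drop to single bonds, and C5-C6 and C7-C1 rise to double bonds. The varied group stands on C4, an atom that acquires a bond to silicon, and next to C5, the atom that parts with it. Each product is a cyclopentadiene whose saturated ring carbon is C4, bearing the varied group and the silyl group, with double bonds at C7-C1 and C5-C6.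

Gaps of 1.0 kcal/mol or less are left uncalled; the geometries come from B3LYP-D3(BJ)/def2-SVP for both kinds of energy, the harmonic frequencies from the same level; the numbers compared are barriers at B3LYP-D3(BJ)/def2-SVP in the gas phase; either member's barrier starts from the reactant at its lowest located minimum; the free energies are for 298.15 K, each molecule taken as an ideal gas at 1 atm.

In electronic energy, the methoxy member has a barrier of 20.9 kcal/mol and the 4-fluorophenyl member one of 17.1 kcal/mol; between the two lies a gap of 3.8 kcal/mol, the 4-fluorophenyl member being the lower.

The methoxy member's barrier stands at 21.2 kcal/mol and the 4-fluorophenyl member's at 17.3 kcal/mol in free energy; the gap is 3.9 kcal/mol, and the lower barrier is the 4-fluorophenyl member's.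

The barriers move by +0.3 kcal/mol for the methoxy member and by +0.2 kcal/mol for the 4-fluorophenyl member between electronic energy and free energy; taken as the 4-fluorophenyl member's barrier less the methoxy member's, the gap is -3.8 kcal/mol in electronic energy and -3.9 kcal/mol in free energy, a move of 0.1 kcal/mol.

Over 132 counted pairs, made of 107 reactions of this class, barriers move by 0.5 kcal/mol in the median, gaps by 0.3 kcal/mol, each taken without its sign; in eight of ten pairs the gap moves by 0.6 kcal/mol at most; the order that is called in electronic energy, in 98 pairs, stands in free energy in 93, is turned round in none and is too close to call in 5; the count takes in this pair too.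

Should a further pair of this class come up, what the gap is in electronic energy serves as the estimate in free energy, and eight of ten stay within 0.6 kcal/mol of that; a single barrier moves further, though by less than twice as much: 0.5 kcal/mol in the median against 0.3 kcal/mol; none of these numbers says how accurate the harmonic treatment is.

This pair's own move of the gap, 0.1 kcal/mol, lies within the 0.6 kcal/mol that covers eight cases of ten; and the order stands: the lower barrier is the 4-fluorophenyl member's in electronic energy and in free energy.

How often such an estimate holds was counted on some computed cases of the class; for further cases it may hold less often.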